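`O=C[C:7]1=[C:9](Cl)[C@H:2]2CC[C@@H:1]1[C:6]2=[O:8]`

Notes to self on a bridged ketone that loses its bridge.

The ketone carbon C6 is the one-atom bridge between the ring-junction carbons C1 and C2, and O8 is its oxygen. C1 and C2 each carry one hydrogen. Next to C1 stands C7, which carries the formyl group. Next to C2 stands C9, which carries the chlorine. C7 and C9 are joined by a double bond as drawn, and the remaining bridge between C1 and C2 is two methylene groups. So both substituents sit one atom away from the carbons that lose the bridge.

The step as drawn: `O=C[C:7]1=[C:9](Cl)[C@H:2]2CC[C@@H:1]1[C:6]2=[O:8]>>O=C[C:7]1=[CH:1]CC[CH:2]=[C:9]1Cl.[C-:6]#[O+:8]`. The step drawn here, read from left to right, is a cheletropic loss of carbon monoxide from a cyclic ketone to a diene.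

C1-C6 breaks and C2-C6 breaks, and C6 leaves with O8 as carbon monoxide. What stays behind is a six-membered ring. In it, C7-C1 rises to a double bond, C2-C9 rises to a double bond, and C9-C7 drops to a single bond, while in the carbon monoxide C6-O8 rises to a triple bond.

The saddle point and the minima on both sides were optimised at B3LYP-D3(BJ)/def2-SVP, and every other level here is a single point on those geometries. What does going to each other level do to the barrier, and by how much? What are the barriers themselves? Does the reaction energy differ from level to level as well? Unless something else is named, an energy here is an electronic energy at B3LYP-D3(BJ)/def2-SVP in the gas phase, and a barrier is counted from the reactant at its lowest located minimum.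

Take the two levels that change the basis set alone. Going from B3LYP-D3(BJ)/def2-SVP to B3LYP-D3(BJ)/6-31G(d)//B3LYP-D3(BJ)/def2-SVP, in electronic energy in the gas phase, lowers the barrier, counted from the reactant at its lowest located minimum, by 1.4 kcal/mol. On the same geometries, going from B3LYP-D3(BJ)/def2-SVP to B3LYP-D3(BJ)/def2-TZVP//B3LYP-D3(BJ)/def2-SVP, in electronic energy in the gas phase, lowers the barrier, counted from the reactant at its lowest located minimum, by 2.7 kcal/mol.

Three levels remain, each with a different functional. The first of them uses the basis set of the first single point. Here, going from B3LYP-D3(BJ)/def2-SVP to M06-2X/6-31G(d)//B3LYP-D3(BJ)/def2-SVP, in electronic energy in the gas phase, raises the barrier, counted from the reactant at its lowest located minimum, by 1.1 kcal/mol. For the next one, going from B3LYP-D3(BJ)/def2-SVP to PBE0-D3(BJ)/def2-TZVP//B3LYP-D3(BJ)/def2-SVP, in electronic energy in the gas phase, raises the barrier, counted from the reactant at its lowest located minimum, by 4.8 kcal/mol. The last of the three keeps the basis set of the geometry's own level. There, going from B3LYP-D3(BJ)/def2-SVP to ωB97X-D/def2-SVP//B3LYP-D3(BJ)/def2-SVP, in electronic energy in the gas phase, raises the barrier, counted from the reactant at its lowest located minimum, by 7.5 kcal/mol.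

Now the barriers themselves, with the geometry's own level in front and the others in the same order. With the saddle point and the minima on both sides kept as optimised at B3LYP-D3(BJ)/def2-SVP, the barrier in electronic energy above the reactant at its lowest located minimum in the gas phase comes to 33.9 kcal/mol at B3LYP-D3(BJ)/def2-SVP, 32.5 kcal/mol at B3LYP-D3(BJ)/6-31G(d), 31.2 kcal/mol at B3LYP-D3(BJ)/def2-TZVP, 35.1 kcal/mol at M06-2X/6-31G(d), 38.7 kcal/mol at PBE0-D3(BJ)/def2-TZVP and 41.4 kcal/mol at ωB97X-D/def2-SVP.

Now the two sides of the step, the bridged ketone on the left and the six-membered ring with carbon monoxide on the right. The calculation has a reaction energy in electronic energy between the separate, relaxed molecules of the two sides at B3LYP-D3(BJ)/def2-SVP in the gas phase that comes to 12.5 kcal/mol. Next stands a reaction energy in electronic energy between the separate, relaxed molecules of the two sides at B3LYP-D3(BJ)/6-31G(d)//B3LYP-D3(BJ)/def2-SVP in the gas phase that comes to 12.5 kcal/mol. Then comes a reaction energy in electronic energy between the separate, relaxed molecules of the two sides at B3LYP-D3(BJ)/def2-TZVP//B3LYP-D3(BJ)/def2-SVP in the gas phase that comes to 7.4 kcal/mol. The three remaining levels start with a reaction energy in electronic energy between the separate, relaxed molecules of the two sides at M06-2X/6-31G(d)//B3LYP-D3(BJ)/def2-SVP in the gas phase that comes to 10.6 kcal/mol. After it stands a reaction energy in electronic energy between the separate, relaxed molecules of the two sides at PBE0-D3(BJ)/def2-TZVP//B3LYP-D3(BJ)/def2-SVP in the gas phase that comes to 19.3 kcal/mol. The list closes with a reaction energy in electronic energy between the separate, relaxed molecules of the two sides at ωB97X-D/def2-SVP//B3LYP-D3(BJ)/def2-SVP in the gas phase that comes to 15.6 kcal/mol.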